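In `CC(=O)N(C)c1ccc(-[c:5]2[n:7][n:9][n:8](C)[n:2]2)o1>>CC(=O)N(C)c1ccc([C:5]#[N+:2][N-:8]C)o1.[N:7]#[N:9]`, C5 of the reactant bears a furan ring, joined through the ring carbon next to the furan oxygen, and N8 bears a methyl group. The other carbon next to that oxygen carries an amide nitrogen with a methyl group and an acetyl group of its own. The heterocycle at the centre of the drawing is a tetrazole, a five-membered ring of one carbon and four nitrogens. Its atoms run C5, N7, N9, N8, N2 and back to C5, which places N7 and N9 side by side between the carbon and the methylated nitrogen, and N2 alone between C5 and N8. The reactant is a single neutral molecule with no formal charge as drawn, and the step takes it to two molecules. Two ring bonds break, C5-N7 and N8-N9, which opens the ring and releases N7 and N9 as dinitrogen, in which N9-N7 rises to a triple bond. In the organic product an open chain of C5, N2 and N8 takes the place of the tetrazole: C5-N2 rises to a triple bond, N2 bears a formal positive charge, and N8 bears a formal negative charge.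
A card (the numbers of one class's reactions, counted together) of this reaction's class rests on 48 reactions that we have computed ourselves; each is, as drawn, a loss of dinitrogen from a 2-substituted tetrazole to a nitrile imine; without exception they start from a 2-methyltetrazole whose position 5 bears a furan-2-yl ring with a group at its own position 5. Measured from the minimum at the reactant end of the path, every barrier here is an electronic energy at ωB97M-V/def2-TZVP//B3LYP-D3(BJ)/def2-SVP in the gas phase. The barriers on the card centre on a median of 51.4 kcal/mol and, for eight of ten, stay between 50.6 kcal/mol and 52.1 kcal/mol. On its own members, one left out at a time, the card's estimate errs by 0.5 kcal/mol on the mean and stays within two kcal/mol for 100% of them. For this reaction the estimate, the median of the other members, is 51.4 kcal/mol. This reaction's barrier from the calculation itself is 50.4 kcal/mol. This reaction's barrier falls under the lower end of the span of eight of ten of the card's barriers. The estimate stands 1.0 kcal/mol too high, which is larger than the 0.5 kcal/mol that the card errs by on the mean. At the saddle point, C5-N7: between 1.80 Å and 1.81 Å in eight of ten of the card's reactions, 1.81 Å by the card's estimate, 1.80 Å in the calculation; N8-N9: between 2.07 Å and 2.13 Å in eight of ten of the card's reactions, 2.10 Å by the card's estimate, 2.07 Å in the calculation.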